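In `CC(C)[C:4]#[N+:5][CH-:2][C:8](C(F)(F)F)=[O:7]>>CC(C)[c:4]1[n:5][cH:2][c:8](C(F)(F)F)[o:7]1`, one bond has to be made, C4-O7, and none has to be broken. The reactant is an open chain: C4 carries the isopropyl group and is triple-bonded to N5, N5 is joined to C2, C2 carries a hydrogen and is joined to C8, and C8 carries the trifluoromethyl group and is double-bonded to O7. N5 bears the formal positive charge and C2 the formal negative one. The two ends of that chain, C4 and O7, are the atoms that meet. Closing C4-O7 redraws the bonds between them: C2-C8 rises to a double bond, C8-O7 drops to a single bond, and C4-N5 drops to a double bond. The product as drawn holds a five-membered ring and carries no formal charges. As drawn, from left to right, this step is a ring closure of a C-acyl nitrile ylide to an oxazole.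

How high is the saddle point between these two ends? Does that height change when the same geometries are handed to other levels of theory? What becomes of it once a continuum replaces the gas phase? And how much energy separates the two minima? One saddle point can be quoted as several different numbers, all of them correct, and a discussion has to say which one is meant. Energies are given in electronic energy at ωB97M-V/def2-TZVP//B3LYP-D3(BJ)/def2-SVP in the gas phase and a barrier is counted from the reactant at its lowest located minimum, unless something else is named. The saddle point of this ring closure carries a barrier of -0.7 kcal/mol in electronic energy above the reactant at its lowest located minimum at ωB97M-V/def2-TZVP//B3LYP-D3(BJ)/def2-SVP in the gas phase.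

What happens when only the energy method is exchanged? With the saddle point and the minima on both sides kept as optimised at B3LYP-D3(BJ)/def2-SVP, the barrier in electronic energy above the reactant at its lowest located minimum in the gas phase comes to 1.0 kcal/mol at B3LYP-D3(BJ)/def2-SVP, 0.1 kcal/mol at M06-2X/6-311+G(d,p), 0.7 kcal/mol at PBE0-D3(BJ)/def2-SVP and -0.7 kcal/mol at ωB97M-V/def2-TZVP. Two of these values can be read against the level that supplied the geometries. From B3LYP-D3(BJ)/def2-SVP to M06-2X/6-311+G(d,p)//B3LYP-D3(BJ)/def2-SVP the barrier, counted from the reactant at its lowest located minimum, moves by 0.9 kcal/mol: the two values count as about the same; both barriers are in electronic energy in the gas phase. For the other pairing, from B3LYP-D3(BJ)/def2-SVP to PBE0-D3(BJ)/def2-SVP//B3LYP-D3(BJ)/def2-SVP the barrier, counted from the reactant at its lowest located minimum, moves by 0.3 kcal/mol: the two values count as about the same; both barriers are in electronic energy in the gas phase.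

Every number so far belongs to the gas phase. The last variation replaces it with a continuum, using two models for each of two solvents. The barrier, counted from the reactant at its lowest located minimum, moves by 0.3 kcal/mol on the way from the gas phase into a conductor-like polarizable continuum model of acetonitrile, at B3LYP-D3(BJ)/def2-SVP, in electronic energy: the two values count as about the same. With the other model of that solvent, the barrier, counted from the reactant at its lowest located minimum, moves by 0.5 kcal/mol on the way from the gas phase into the SMD (solvation model based on density) continuum model of acetonitrile, at B3LYP-D3(BJ)/def2-SVP, in electronic energy: the two values count as about the same. Turning to the second solvent, the barrier, counted from the reactant at its lowest located minimum, moves by 0.2 kcal/mol on the way from the gas phase into a conductor-like polarizable continuum model of toluene, at B3LYP-D3(BJ)/def2-SVP, in electronic energy: the two values count as about the same. Under its other model, the barrier, counted from the reactant at its lowest located minimum, moves by 0.6 kcal/mol on the way from the gas phase into the SMD (solvation model based on density) continuum model of toluene, at B3LYP-D3(BJ)/def2-SVP, in electronic energy: the two values count as about the same.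

There remains the place where the step leads. The step ends with a reaction energy that comes to -46.1 kcal/mol in electronic energy between the minima at the two ends of the path at ωB97M-V/def2-TZVP//B3LYP-D3(BJ)/def2-SVP in the gas phase. The calculation also shows a reaction energy that comes to -38.2 kcal/mol in electronic energy between the minima at the two ends of the path at B3LYP-D3(BJ)/def2-SVP in the gas phase.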